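Start with what sits on the reacting atoms. In `C[C:7](C)=[N+:1]=[N-:6]` the carbon C7 carries two methyl groups and is joined to N1, which is joined to the terminal nitrogen N6. In `C[C:8]([N+](=O)[O-])=[CH2:3]` the carbon C8 carries a methyl group and the nitro group, while C3 is a plain methylene end. The new bonds C7-C3 and N6-C8 form, and a ring of five atoms closes in `C[C:7]1(C)[N:1]=[N:6][C@@:8](C)([N+](=O)[O-])[CH2:3]1`. As drawn, C3-C8 drops to a single bond, and so does C7-N1.

From the structures alone, the forecaster reasoned that the diazo compound should push electrons from C7 toward the alkene. It thought that the nitro group would make C3 the receiving end, so that the drawn way of joining would be the one that the orbitals like. That pairing was expected to bring the barrier down against a plain alkene. The forecaster argued that the two methyl groups on C7 and the two groups on C8 would make the approach tighter, so it expected a barrier that is low yet still there. For the reaction energy the forecaster reasoned that two pi bonds would be traded for two sigma bonds, which should release a good deal of energy. It expected the two quaternary ring carbons and the lost stabilisation of the diazo unit to take some of that release back.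

Now to the energies, with the convention up front: unless something else is named, an energy here is an electronic energy at ωB97M-V/def2-TZVP on geometries from B3LYP-D3(BJ)/def2-SVP in the gas phase, and a barrier is counted from the separated molecules. For the climb to the saddle point the calculation finds a 3.6 kcal/mol barrier in electronic energy above the separated molecules at ωB97M-V/def2-TZVP//B3LYP-D3(BJ)/def2-SVP in the gas phase. The blind forecast of 10.0 kcal/mol for the barrier in electronic energy above the separated molecules at ωB97M-V/def2-TZVP//B3LYP-D3(BJ)/def2-SVP in the gas phase was 6.4 kcal/mol too high. The whole step comes with a reaction energy in electronic energy between the separate, relaxed molecules of the two sides at ωB97M-V/def2-TZVP//B3LYP-D3(BJ)/def2-SVP in the gas phase that comes to -43.6 kcal/mol. On the energy of reaction, the blind forecast of -33.0 kcal/mol for the reaction energy in electronic energy between the separate, relaxed molecules of the two sides at ωB97M-V/def2-TZVP//B3LYP-D3(BJ)/def2-SVP in the gas phase was 10.6 kcal/mol too high.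

That barrier is one of several honest numbers for the same saddle point. The two partners can meet in a complex, and starting the count there yields a 9.2 kcal/mol barrier in electronic energy above the complex of the two partners at ωB97M-V/def2-TZVP//B3LYP-D3(BJ)/def2-SVP in the gas phase. At the level of the geometries, counted from the complex of the two partners the barrier in electronic energy at B3LYP-D3(BJ)/def2-SVP in the gas phase is 7.7 kcal/mol higher than counted from the separated molecules. The depth of the complex is no sharp number here: in a double-zeta basis close partners borrow each other's basis functions, and that lowers both the complex and the transition state by a few kcal/mol against the separated molecules.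

Next comes the choice of method on fixed geometries: with the saddle point and the minima on both sides kept as optimised at B3LYP-D3(BJ)/def2-SVP, the barrier in electronic energy above the separated molecules in the gas phase comes to 0.1 kcal/mol at B3LYP-D3(BJ)/def2-SVP, 1.4 kcal/mol at M06-2X/6-311+G(d,p), 1.4 kcal/mol at PBE0-D3(BJ)/def2-TZVP and 3.6 kcal/mol at ωB97M-V/def2-TZVP. The surrounding medium is the remaining setting. For acetonitrile, going from the gas phase to the SMD (solvation model based on density) continuum model of acetonitrile at B3LYP-D3(BJ)/def2-SVP, in electronic energy, lowers the barrier, counted from the separated molecules, by 1.6 kcal/mol. For toluene, going from the gas phase to the SMD (solvation model based on density) continuum model of toluene at B3LYP-D3(BJ)/def2-SVP, in electronic energy, moves the barrier, counted from the separated molecules, by 0.3 kcal/mol, which counts as about the same.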